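Reading the drawing `C[C:3]1=[C:2](C(F)(F)F)[C@H:7]2CC[C@@H:6]1[C:1]2=[O:5]>>C[C:3]1=[CH:6]CC[CH:7]=[C:2]1C(F)(F)F.[C-:1]#[O+:5]`, I start with the groups around the reacting atoms: C3 carries a methyl group, its neighbour C2 carries a trifluoromethyl group, and these two carbons share a double bond.

As drawn, from left to right, this step is a cheletropic loss of carbon monoxide from a cyclic ketone to a diene.

The starting material is a bicyclic ketone with seven carbons in its ring frame. C6 and C7 are the two bridgehead carbons, each with one hydrogen. Three links join them: the carbonyl carbon C1 alone, the alkene pair C3 and C2, and an unlabelled chain of two methylene groups. C6 is bonded to C3 and C7 to C2, so the substituted double bond lies next to both bridgeheads. A six-membered ring runs through C2, C3, C6, C7 and the two methylene carbons, and the carbonyl carbon spans it. C1 is part of two five-membered rings, one running through C2 and C3, the other through the methylene groups. It has no hydrogen and bears only O5 besides its two ring neighbours.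

Two bonds break, C7-C1 and C6-C1, and both belong to the one carbon. C1 and O5 end up as carbon monoxide, where C1-O5 is drawn as a triple bond in place of the double bond of the ketone. In the six-membered ring that remains, C7-C2 and C3-C6 each rise to a double bond and C2-C3 drops to a single bond. C2 keeps the trifluoromethyl group, C3 keeps the methyl group, and C6 and C7 each keep their hydrogen.

Geometries from B3LYP-D3(BJ)/def2-SVP; on them electronic energies in the gas phase, barriers from the reactant at its lowest located minimum. -0.8 kcal/mol: by so much this step's barrier moves from B3LYP/def2-SVP, 36.2 kcal/mol, to B3LYP-D3(BJ)/def2-SVP, 35.4 kcal/mol. That move has a median of -1.1 kcal/mol in its class (378 steps computed alike) and runs from -1.8 kcal/mol to -0.6 kcal/mol in eight of ten: this step lies inside that span. In eight of ten or more of these steps the class's median, added to the barrier at B3LYP/def2-SVP, gave the barrier at B3LYP-D3(BJ)/def2-SVP to within 0.7 kcal/mol: on a next step of the class computed alike allow for that much. Tried on this step: 35.1 kcal/mol expected, 35.4 kcal/mol found at B3LYP-D3(BJ)/def2-SVP: off by 0.3 kcal/mol, inside the allowance.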